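I start with what sits on the reacting atoms. In `C1CC1[N+:7](=[CH2:5])[O-:8]`, C5 is a bare methylene end with two hydrogens, double-bonded to N7. N7 carries the cyclopropyl group and O8. It bears the positive formal charge, and O8 bears the negative one. In `C[C:3]#[C:9]Br`, the two carbons of the triple bond differ. C3 carries a methyl group. C9 carries bromine.

The open ends of the first molecule are C5 and O8. The open ends of the second are C3 and C9. I see two ways to pair them, and I write both down with the same labels.

One pairing is `C1CC1[N+:7](=[CH2:5])[O-:8].C[C:3]#[C:9]Br>>C[C:3]1=[C:9](Br)[CH2:5][N:7](C2CC2)[O:8]1`. Here C5-C9 forms and O8-C3 forms. The carbon with bromine ends up bonded to carbon, in `CC1=C(Br)CN(C2CC2)O1`. I call this the bromo-bearing carbon at carbon path.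

The other pairing is `C1CC1[N+:7](=[CH2:5])[O-:8].C[C:3]#[C:9]Br>>C[C:3]1=[C:9](Br)[O:8][N:7](C2CC2)[CH2:5]1`. Here C5-C3 forms and O8-C9 forms. The carbon with bromine ends up bonded to oxygen, in `CC1=C(Br)ON(C2CC2)C1`. I call this the bromo-bearing carbon at oxygen path.

Now I list what the two share. Two bonds form on each path. C5-N7 drops to a single bond on each path. The triple bond ends up as a double bond. I count a ring of five atoms in each product. The cyclopropyl group, the methyl group and the bromine all stay on their atoms. The whole difference lies in which carbon meets which end.

That leaves four questions. How long are the new bonds at each transition state? How high is each barrier? Which pairing comes out favoured? What tells the two transition states apart?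

I take the lengths now. In both transition states the reacting atoms form a ring of five atoms. I begin with the bromo-bearing carbon at carbon path. The optimised structure shows 2.16 Å for C5-C9 and 2.24 Å for O8-C3 at the transition state of the bromo-bearing carbon at carbon path. I commit to those two values and move to the other pairing. For the bromo-bearing carbon at oxygen path, the computed structure has 2.21 Å for C5-C3 and 2.16 Å for O8-C9 at the transition state of the bromo-bearing carbon at oxygen path.

I also need a convention for anything on bond progress and atoms. The charges are IAO charges and the bond orders are of Wiberg's kind, in the IAO basis, at B3LYP-D3(BJ)/def2-SVP. As for position along the path, the transition state is early in both paths.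

Now I need the heights. The level is ωB97M-V/def2-TZVP//B3LYP-D3(BJ)/def2-SVP in the gas phase and the energies are given in electronic energy, unless something else is named; a barrier is counted from the separated molecules. Setting the two paths beside each other, from the bromo-bearing carbon at oxygen path to the bromo-bearing carbon at carbon path the barrier in electronic energy above the separated molecules at ωB97M-V/def2-TZVP//B3LYP-D3(BJ)/def2-SVP in the gas phase goes down by 2.3 kcal/mol, from 15.1 kcal/mol to 12.8 kcal/mol. On the choice between the two pairings, the bromo-bearing carbon at carbon path is favoured over the bromo-bearing carbon at oxygen path, of the paths computed.

Next I ask what sets the two transition states apart, and I go one atom at a time. C5 is the methylene end, and it gains a new bond on each path. In the calculation, the charge on C5 at the transition state of the bromo-bearing carbon at oxygen path, -0.19 e, and that at the transition state of the bromo-bearing carbon at carbon path, -0.18 e, are about the same.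

And O8, the oxygen end? The calculation has a charge of -0.45 e on O8 at the transition state of the bromo-bearing carbon at carbon path, beside a charge of -0.43 e on O8 at the transition state of the bromo-bearing carbon at oxygen path.

Then come the two carbons of the old triple bond, C9 with its bromine and C3 with its methyl group. Computed, there is a charge of -0.23 e on C9 at the transition state of the bromo-bearing carbon at carbon path and a charge of 0.01 e on C3. The other pairing comes with a charge of -0.16 e on C9 at the transition state of the bromo-bearing carbon at oxygen path and a charge of -0.09 e on C3.

How do the two products compare with the starting molecules? The calculation finds that the reaction energy in electronic energy between the separate, relaxed molecules of the two sides at ωB97M-V/def2-TZVP//B3LYP-D3(BJ)/def2-SVP in the gas phase on the bromo-bearing carbon at oxygen path, -53.8 kcal/mol, is higher than that on the bromo-bearing carbon at carbon path, -57.1 kcal/mol.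

One pair of barriers remains, from the geometry step. There, the barrier in electronic energy above the separated molecules at B3LYP-D3(BJ)/def2-SVP in the gas phase on the bromo-bearing carbon at carbon path, 8.0 kcal/mol, is lower than that on the bromo-bearing carbon at oxygen path, 10.7 kcal/mol.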